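What sits on the reacting atoms? In the ketene `[CH2:5]=[C:3]=O`, C5 is a methylene end carrying two hydrogens, and C3 carries the oxygen by a double bond and is doubly bonded to C5 as well. In the alkyne `C[C:8]#[C:2]c1ccco1`, C8 bears a methyl group and C2 bears a furan ring, attached through the ring carbon next to the furan oxygen. With labels, the whole step reads `O=[C:3]=[CH2:5].C[C:8]#[C:2]c1ccco1>>C[C:8]1=[C:2](c2ccco2)[C:3](=O)[CH2:5]1`.

As drawn, from left to right, this step is a [2+2] cycloaddition of a ketene with an alkyne to a cyclobutenone.

What stands on the product side? There is one molecule, `CC1=C(c2ccco2)C(=O)C1`, and it holds a four-membered carbocycle with a furan ring as its substituent.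

Which bonds are new, and which are gone? Two bonds form: C5-C8 joins the methylene end to the methyl-bearing alkyne carbon, and C3-C2 joins the central ketene carbon to the furan-bearing alkyne carbon. No bond is lost outright. C5-C3 drops to a single bond, and C2-C8, triple in the alkyne, is the double bond of the ring.

What do the reacting atoms carry in the product? C5 is a ring methylene between C3 and C8, and C3 is the ring's carbonyl carbon.

All energies are electronic energies in the gas phase; a reaction energy is the difference between the separate, relaxed molecules of the two sides; the two levels differ in how the energy is computed, not in the structures: the geometries are those of B3LYP-D3(BJ)/def2-SVP.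

For this step the calculation gives a reaction energy of -45.0 kcal/mol at B3LYP-D3(BJ)/def2-SVP and of -41.8 kcal/mol at ωB97M-V/def2-TZVP: a shift of +3.2 kcal/mol.

In this class, with 76 steps counted, shifts run from +0.3 kcal/mol to +3.5 kcal/mol in eight cases of ten, with a median of +2.2 kcal/mol; among those counted, this step lies inside that span.

On a further step of the class, add 2.2 kcal/mol to its reaction energy at B3LYP-D3(BJ)/def2-SVP to estimate the one at ωB97M-V/def2-TZVP, give or take 1.9 kcal/mol, as far as that span reaches from the median; the margin tells how well the one level can stand in for the other in this class, not how accurate either is.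

Worked on this step, -45.0 kcal/mol plus 2.2 kcal/mol makes -42.8 kcal/mol, where ωB97M-V/def2-TZVP gives -41.8 kcal/mol, 1.0 kcal/mol away, inside the margin.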